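The first thought on seeing `C=[C:9](/[C:8](C)=[CH:6]\C)[N:4](C)N>>C=[C:9]1[C-:8](C)[C@@H:6](C)[N@@+:4]1(C)N` concerns the ring on the right of the arrow. That ring has four members, and the drawn product carries a positive charge at its nitrogen and a negative charge at a ring carbon. In the labelled structure, N4 bears a methyl and an amino group, while C6 and C8 each bear a methyl group. N4-C6 forms in this step, and C8-C6 drops to a single bond. No bond breaks as drawn.

The forecaster reasoned that the lone pair of N4 would attack C6 as a nucleophile. It reasoned that the charges of the drawn product would have no solvent to stabilise them, and it thought that such an ionisation would be strongly uphill. The forecaster argued that a four-membered ring would add a further heavy cost. It judged the diene to be only weakly electrophilic at C6, and it concluded that nothing at C8 would pull electron density away from that end. The forecaster expected all of these costs to appear in the barrier.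

The same reasoning extended to the shape of the path. The forecaster reasoned that a product lying so high in energy should be closely resembled by the transition state, and it concluded that the saddle point would be late. It pictured the ring as nearly closed at that point, and it expected the forming N4-C6 bond to be short already while still longer than the final bond.

How high is the climb, and what does the path look like? What follows is electronic energy at ωB97M-V/def2-TZVP on geometries from B3LYP-D3(BJ)/def2-SVP in the gas phase wherever nothing else is named, with each barrier counted from the minimum at the reactant end of the path. The path runs in one stage. For the ring closure the calculation gives a barrier of 62.2 kcal/mol in electronic energy above the minimum at the reactant end of the path at ωB97M-V/def2-TZVP//B3LYP-D3(BJ)/def2-SVP in the gas phase. The blind forecast of 45.0 kcal/mol for the barrier in electronic energy above the minimum at the reactant end of the path at ωB97M-V/def2-TZVP//B3LYP-D3(BJ)/def2-SVP in the gas phase lies 17.2 kcal/mol under the calculated value. The whole step is described by a reaction energy in electronic energy between the minima at the two ends of the path at ωB97M-V/def2-TZVP//B3LYP-D3(BJ)/def2-SVP in the gas phase that comes to 50.7 kcal/mol.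

Attention now moves to the new ring bond. The optimised structure has N4-C6 measuring 1.86 Å at the transition state. The forecast of 1.95 Å for N4-C6 is 0.09 Å longer than the calculated value and counts as a hit. Next along the path comes N4-C6 measuring 1.56 Å at the product end of the path.

Two further descriptors remain, the charges and the bond orders. The charges are IAO charges and the bond orders are of Wiberg's kind, in the IAO basis, at B3LYP-D3(BJ)/def2-SVP. The nitrogen of the new bond carries -0.09 e on N4 at the reactant end of the path and 0.04 e on N4 at the transition state. Its carbon partner carries -0.13 e on C6 at the reactant end of the path and 0.04 e on C6 at the transition state.

How far has each bond travelled? The computed values are an N4-C6 bond order of 0.57, a C8-C6 bond order of 1.21 and a C9-C8 bond order of 1.31. N4-C6 has covered 65% of the way to its product bond order. The blind forecast that the transition state would be late holds: the saddle point is late.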